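`CC(=O)[C:9]#[N+:7][S-:8].[CH2:6]=[O:1]`

The bonds to make are C9-C6 and S8-O1, in `CC(=O)[C:9]#[N+:7][S-:8].[CH2:6]=[O:1]>>CC(=O)[C:9]1=[N:7][S:8][O:1][CH2:6]1`. The step drawn here, read from left to right, is a 1,3-dipolar cycloaddition of a nitrile sulfide to a carbonyl group. This way round is one of two ways in which these two partners could add; calculation alone does not settle which way such partners take in an experiment. On the left stand two small molecules. One, `CC(=O)[C:9]#[N+:7][S-:8]`, is the nitrile sulfide: C9 is triple-bonded to N7, N7 carries a formal plus charge, and the end atom S8 carries a formal minus charge. C9 also bears an acetyl group. The other, `[CH2:6]=[O:1]`, is formaldehyde, with C6 double-bonded to O1 and two hydrogens on C6. On the right stands one molecule, `CC(=O)[C:9]1=[N:7][S:8][O:1][CH2:6]1`, a five-membered ring of C9, N7, S8, O1 and C6 with no formal charges. C9-C6 and S8-O1 are the new bonds. C6-O1 drops to a single bond, and C9-N7 is drawn double in the product. No pair of atoms is parted outright. C6 ends as a ring methylene. Both levels are run on one set of geometries, from B3LYP-D3(BJ)/def2-SVP; reaction energies are differences between the separate, relaxed molecules of the two sides; all energies are electronic energies in the gas phase. At B3LYP-D3(BJ)/def2-SVP this step's reaction energy is -25.1 kcal/mol; at ωB97M-V/def2-TZVP it is -37.3 kcal/mol; that is a shift of -12.2 kcal/mol. In this class, with 63 steps counted, the same change of level shifts the reaction energy by -8.3 kcal/mol in the median, by -10.0 kcal/mol to -6.9 kcal/mol in eight of ten; this step is not among those counted; it lies under that span. For a further step of this class, take 8.3 kcal/mol off the value at B3LYP-D3(BJ)/def2-SVP, and the result estimates its reaction energy at ωB97M-V/def2-TZVP, allowing 1.7 kcal/mol (how far the span above reaches from its median); the margin is on the shift between the two levels alone, not on how accurate either level is. Applied to this step, the rule turns -25.1 kcal/mol into -33.4 kcal/mol (less 8.3 kcal/mol); the value computed at ωB97M-V/def2-TZVP is -37.3 kcal/mol, 3.9 kcal/mol away, outside the margin.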